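The forecaster could see two drawn molecules, the list of bonds that change, the level and the medium. It could see no number of the calculation, neither an energy nor a length.

The step drawn here, read from left to right, is a [2+2] cycloaddition of two ketenes to a 4-alkylidene beta-lactone (the diketene type).

Partner A is `CC(Cl)=[C:4]=[O:8]`, which bears C4 and O8, and partner B is `O=[C:2]=[CH:9]Br`, which bears C2 and C9. In partner A, C4 is the central carbon of the ketene, doubly bonded to O8 and to the carbon that carries the methyl group and the chlorine. In partner B, C2 is the central carbon, doubly bonded to its oxygen and to C9, and C9 carries the bromine and one hydrogen. The drawn product holds a four-membered ring. C9-C4 and C2-O8 are the two bonds that form. C9-C2 drops to a single bond, and C4-O8 drops to a single bond. C2 keeps its other oxygen as a carbonyl group. The carbon with the methyl group and the chlorine stays outside the ring, joined to C4 by a double bond.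

What should happen when the two meet? The forecaster reasoned that C9 would be the nucleophilic end of partner B. It reasoned that C4 would be strongly electrophilic between its oxygen and its alkene carbon. The forecaster expected the chlorine to make C4 more electrophilic and the bromine to stabilize the nucleophilic end at C9. Both halogens should ease the climb from the complex of the two partners.

What should the saddle point look like? The forecaster expected the C9-C4 contact to tighten well ahead of C2-O8. The forecaster assumed that the C2-O8 distance would stay long since the ring closure would lag. The ketene shapes should be only partly bent. The forecaster judged the transition state central overall because one bond would be well advanced while the other would be hardly begun.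

How high is the climb? Barriers are counted from the complex of the two partners; unless something else is named they are given in electronic energy, in the gas phase, at ωB97M-V/def2-TZVP//B3LYP-D3(BJ)/def2-SVP. The whole step comes with a reaction energy in electronic energy between the minima at the two ends of the path at ωB97M-V/def2-TZVP//B3LYP-D3(BJ)/def2-SVP in the gas phase that comes to -35.7 kcal/mol. Counted another way, the calculation gives a barrier in electronic energy above the separated molecules at B3LYP-D3(BJ)/def2-SVP in the gas phase that comes to 14.2 kcal/mol. The main figure of this step is a barrier in electronic energy above the complex of the two partners at ωB97M-V/def2-TZVP//B3LYP-D3(BJ)/def2-SVP in the gas phase that comes to 19.8 kcal/mol. The blind forecast of 24.0 kcal/mol for the barrier in electronic energy above the complex of the two partners at ωB97M-V/def2-TZVP//B3LYP-D3(BJ)/def2-SVP in the gas phase was 4.2 kcal/mol too high.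

What kind of path is it? The path runs in one stage. The saddle point has a single imaginary frequency of 386i cm-1. Of the stretching of the two forming bonds in the imaginary mode, C9-C4 makes up 81%.

What does it cost to bend the partners into shape? The electronic distortion energy of partner A at B3LYP-D3(BJ)/def2-SVP in the gas phase, 19.1 kcal/mol, is larger than that of partner B, 9.3 kcal/mol. Against these stands an electronic interaction energy of -14.3 kcal/mol between the two distorted partners at the transition state at B3LYP-D3(BJ)/def2-SVP in the gas phase.

Where do the atoms stand at the saddle point? The new carbon-carbon contact shows a C9-C4 distance of 1.90 Å at the transition state. The forecast of 2.05 Å for C9-C4 was 0.15 Å too long, which counts as a hit. The other forming contact comes in with a C2-O8 distance of 2.40 Å. The forecast of 2.45 Å for C2-O8 was 0.05 Å too long, which counts as a hit. In the finished ring the path ends with a C9-C4 distance of 1.50 Å at the product end of the path and a C2-O8 distance of 1.39 Å.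

Now the electrons. By bond order is meant the Wiberg bond order in the IAO basis, by charge the IAO charge, at B3LYP-D3(BJ)/def2-SVP. Partner A has taken up 0.33 e of charge at the transition state, and partner B has given up 0.33 e of charge at the transition state. On the oxygen of partner A the calculation has a charge of -0.27 e on O8 at the reactant end of the path and a charge of -0.45 e on O8 at the transition state.

How far have the bonds come at the saddle point? The forming pair shows a C9-C4 bond order of 0.47 and a C2-O8 bond order of 0.10. The bonds of the partners themselves stand at a C9-C2 bond order of 1.33 and a C4-O8 bond order of 1.58. C9-C4 has covered 46% of the way to its product bond order, and C2-O8 has covered 10% of the way to its product bond order. As for the sequence, along the path C9-C4 changes before C2-O8. The pair has a synchronicity of 0.37 at the transition state. On average the two forming bonds stand at 28% of their change in bond order at the transition state. The blind forecast that the transition state would be central does not hold: the saddle point is early.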